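On seeing these structures, one would first look for a conjugated chain of four atoms and a triple bond to meet it. I write the step down: `C1CCC([C:2]([CH:3]=[C:1]=[O:7])=[O:6])C1.C[C:5]#[C:9]C>>C[c:5]1[o:6][c:2](C2CCCC2)[cH:3][c:1](=[O:7])[c:9]1C`. As drawn, from left to right, this step is a [4+2] cycloaddition of an alpha-oxoketene with an alkyne to a 4H-pyran-4-one. Partner A is `[O:7]=[C:1]=[CH:3][C:2](=[O:6])C1CCCC1`, which bears C1, C2, C3, O6 and O7, and partner B is `C[C:5]#[C:9]C`, which bears C5 and C9.

I read the drawing atom by atom. O6 is double-bonded to C2. C2 is joined to C3, and C3 is double-bonded to C1. C1 carries O7. C2 also carries the cyclopentyl group. C5 and C9 share the triple bond, and each bears a methyl group. Two bonds form: O6-C5 and C1-C9. The product is drawn with a six-membered ring.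

Now I follow the forecast. The forecaster judged C1 the most electrophilic site of the chain. It reasoned that O6 would be a poorer partner for an alkyne carbon. C1-C9 should then be the shorter new bond at the transition state. O6-C5 should still be long there. For the cost, the forecaster reasoned that the triple bond would have to bend and give up some of its pi bonding. It reasoned that the ketene would have to twist toward the incoming partner. It expected the high reactivity of the ketene to keep that cost in check. The forecaster concluded that the transition state would be early because the bonds would still be long and the step strongly downhill.

That is the forecast. I take one question at a time and settle each before moving on. How long are the new bonds at the top of the path? I start with the carbon-carbon bond. The optimised structure has C1-C9 at 1.92 Å at the transition state. The forecast of 2.10 Å for C1-C9 is 0.18 Å longer than the calculated value. For scale, I set beside it C1-C9 at 1.48 Å at the product end of the path.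

On to the carbon-oxygen bond. The same structure has O6-C5 at 2.36 Å at the transition state. The forecast of 2.50 Å for O6-C5 is 0.14 Å longer than the calculated value and counts as a hit. The path ends with O6-C5 at 1.37 Å at the product end of the path.

Next I want the energies. The level is ωB97M-V/def2-TZVP//B3LYP-D3(BJ)/def2-SVP in the gas phase and the energies are given in electronic energy, unless something else is named; a barrier is counted from the complex of the two partners. Which way does the step lie? The calculation has a reaction energy in electronic energy between the minima at the two ends of the path at ωB97M-V/def2-TZVP//B3LYP-D3(BJ)/def2-SVP in the gas phase that comes to -50.7 kcal/mol. How high is the climb? I write down a barrier of 27.2 kcal/mol in electronic energy above the complex of the two partners at ωB97M-V/def2-TZVP//B3LYP-D3(BJ)/def2-SVP in the gas phase. The blind forecast of 24.0 kcal/mol for the barrier in electronic energy above the complex of the two partners at ωB97M-V/def2-TZVP//B3LYP-D3(BJ)/def2-SVP in the gas phase lies 3.2 kcal/mol under the calculated value.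

One question remains: what does the transition state look like? Bond orders are Wiberg bond orders in the IAO basis and charges are IAO charges, at B3LYP-D3(BJ)/def2-SVP. I begin with the two new bonds, and I find C1-C9 with a bond order of 0.44 at the transition state and O6-C5 with a bond order of 0.12. The old framework comes next, with C5-C9 with a bond order of 2.32, O7-C1 with a bond order of 1.84 and O6-C2 with a bond order of 1.61. Where does the charge go? Partner B has given up 0.29 e of charge at the transition state. I check the frontier orbitals as well. The gap from the HOMO of partner B to the LUMO of partner A at B3LYP-D3(BJ)/def2-SVP, 5.1 eV, is smaller than the gap from the HOMO of partner A to the LUMO of partner B at B3LYP-D3(BJ)/def2-SVP, 8.5 eV. Now I place the structure on the path. C1-C9 stands at 42% of its change in bond order at the transition state. O6-C5 stands at 11% of its change in bond order. The two forming bonds have made 27% of their change in bond order on average. The blind forecast that the transition state would be early holds: this is an early transition state.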